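Which bonds does the step `CN(C)C(=O)[C@@:1]1([Se@@:9](C)=[O:4])CCC[CH2:5]1>>CN(C)C(=O)[C:1]1=[CH:5]CCC1.C[Se:9][OH:4]` make and break, and between which named atoms? C1 bears the dimethylamide group and Se9, and C5, its neighbour in the ring, bears H5. Se9 carries a methyl group and O4. The step drawn here, read from left to right, is a selenoxide syn elimination.

The reactant `CN(C)C(=O)C1([Se@@](C)=O)CCCC1` is a saturated five-membered carbon ring with the amide substituent and the selenium substituent on one ring carbon. The alkene product `CN(C)C(=O)C1=CCCC1` is a five-membered carbon ring with one double bond, and the dimethylamide group stands on a carbon of that double bond. The selenium product `C[Se]O` has a methyl group and a hydroxyl group on one selenium atom.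

On the product side, H5-O4 is a new bond: H5 passes from C5 to O4. H5-C5 is lost, and C1-Se9 breaks, which parts the selenium fragment from the ring. C5-C1 rises to a double bond. C1 holds no hydrogen on either side, and C5, a ring methylene carbon in the reactant, holds one hydrogen on the product side. C1 and Se9 carry stereo marks in the reactant, and neither carries one on the product side. The selenium-oxygen link is drawn double in the reactant and single in the selenium product.

Both levels are run on one set of geometries, from B3LYP-D3(BJ)/def2-SVP; reaction energies are differences between the separate, relaxed molecules of the two sides; the comparison is of electronic energies in the gas phase. This step's reaction energy reads -8.0 kcal/mol at B3LYP/def2-SVP and 4.3 kcal/mol at B3LYP-D3(BJ)/def2-SVP: the reaction energy shifts by +12.3 kcal/mol; the reaction energy's sign turns between the two levels. For this class (99 counted steps), the same change of level shifts the reaction energy by +8.2 kcal/mol in the median, by +6.4 kcal/mol to +11.7 kcal/mol in eight of ten; among those counted, this step lies over that span. For a further step of this class, the class's rule gives its reaction energy at B3LYP-D3(BJ)/def2-SVP as the one at B3LYP/def2-SVP plus 8.2 kcal/mol; the margin is 3.5 kcal/mol (how far the span above reaches from its median); such a margin covers the move from one level to the other and says nothing of the error left at the second. On this step: -8.0 kcal/mol plus 8.2 kcal/mol gives 0.2 kcal/mol; the value computed at B3LYP-D3(BJ)/def2-SVP is 4.3 kcal/mol, a gap of 4.1 kcal/mol, outside the margin.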